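`C[N:7]1[C:6](=O)C[C:8]12C[N:5]2C`

On seeing the structures, the forecaster thought of a ring expansion in which the lone pair of the aziridine nitrogen N5 would attack the carbonyl carbon C6 of the four-membered lactam. The drawn structures can be set side by side. The reactant, `C[N:7]1[C:6](=O)C[C:8]12C[N:5]2C`, has a spiro carbon, C8, that belongs both to a three-membered ring containing N5 and to a four-membered ring containing N7 and the carbonyl carbon C6. The product, `C/[N:7]=[C:8]1/C[C:6](=O)[N:5](C)C1`, is a five-membered lactam with a methylimine group outside the ring. Between these two pictures N5-C8 breaks, C6-N7 breaks and N5-C6 forms, while C8-N7 rises to a double bond. The four reacting atoms make up a four-membered ring at the transition state.

The forecaster reasoned that the barrier would be set by three demands met in a single motion: pyramidalising C6, disturbing the amide bonding to N7 and opening the aziridine. It reasoned that attack of an amine nitrogen on an amide carbonyl should be costly in itself, and that the two methyl groups would give only weak help. The forecaster argued that the opening of two small rings should keep the barrier from being high.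

On geometry, the forecaster expected the amide bond C6-N7 to be stretched only slightly at the transition state, since it thought that this bond would resist rupture until the nucleophile came close. The aziridine bond N5-C8 was expected to be stretched further, since the forecaster judged it the weaker bond and thought that its opening would feed the developing double bond at C8. The forecaster concluded that a transition state with one bond advanced and another only beginning should be called central.

The saddle point is described by its distances: the calculation gives 2.11 Å for N5-C8 and 2.09 Å for C6-N7 and 2.56 Å for N5-C6 at the transition state. On the two breaking bonds, N5-C8 at the transition state, 2.11 Å, and C6-N7, 2.09 Å, are about the same. For the bonding behind these distances, bond orders are Wiberg bond orders in the IAO basis and charges are IAO charges, at B3LYP-D3(BJ)/def2-SVP on the data set's geometries. The calculation gives N5-C8 with a bond order of 0.25 at the transition state and C6-N7 with a bond order of 0.30. The forming contact appears as N5-C6 with a bond order of 0.19, and the imine bond as C8-N7 with a bond order of 1.54. On how far each breaking bond has come: N5-C8 has made 74% of its change in bond order, and C6-N7 has made 74% of its change in bond order. For the new bond, N5-C6 has made 16% of its change in bond order. Over the set, on average the three forming and breaking bonds stand at 55% of their change in bond order. The charges at the two atoms that are to be joined are 0.50 e on C6 and -0.48 e on N5.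

The question of height comes next, and a convention is needed: what follows is electronic energy at B3LYP-D3/TZVP in the gas phase wherever nothing else is named, with each barrier counted from the reactant as the data set optimised it on its own. The energies are the RGD1 data set's own, at B3LYP-D3/TZVP; the set assigned the saddle point to this reaction with a trained classifier and reports no path followed from it at a DFT level; bond orders and charges are ours, at B3LYP-D3(BJ)/def2-SVP on the data set's geometries. The data set lists this step in the opposite direction: the side told here as the reactant is the one that it lists as the product, and the barrier told here is counted from the data set's own energies of the saddle point and of that side. For the step as told, the calculation gives a barrier in electronic energy at B3LYP-D3/TZVP in the gas phase (above the reactant as the data set optimised it on its own) that comes to 71.0 kcal/mol. Between the two sides it gives a reaction energy of -37.0 kcal/mol in electronic energy at B3LYP-D3/TZVP in the gas phase (between the molecules of the two sides, each as the data set optimised it on its own). For the way back it gives a reverse barrier in electronic energy at B3LYP-D3/TZVP in the gas phase (above the product as the data set optimised it on its own) that comes to 107.9 kcal/mol.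

The verdicts can be taken item by item. On the height of the barrier: the blind forecast of 28.0 kcal/mol for the barrier in electronic energy at B3LYP-D3/TZVP in the gas phase (above the reactant as the data set optimised it on its own) was 43.0 kcal/mol too low. On the aziridine bond: the blind forecast of 2.05 Å for N5-C8 at the transition state was 0.06 Å too short, which counts as a hit. On the amide bond: the forecast of 1.60 Å for C6-N7 was 0.49 Å too short. On the character of the saddle point: the blind forecast that the transition state would be central holds: the transition state is central.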